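Two bonds have to be made in `FC(F)(F)[C:2]#[N+:6][O-:4].CCN(C)[C:1]#[N:9]>>CCN(C)[c:1]1[o:4][n:6][c:2](C(F)(F)F)[n:9]1`: C2-N9 and O4-C1. The step drawn here, read from left to right, is a 1,3-dipolar cycloaddition of a nitrile oxide to a nitrile. The left side holds two molecules. One is the nitrile oxide `[O-:4][N+:6]#[C:2]C(F)(F)F`, a chain of C2, N6 and O4 in which C2 is triple-bonded to N6, N6 bears a formal positive charge and O4 a formal negative charge. The other is the cyanamide `CCN(C)[C:1]#[N:9]`, whose cyano group consists of C1 triple-bonded to N9. C2 carries the trifluoromethyl group. C1 carries an amine nitrogen with one ethyl and one methyl group. The right side holds one molecule, the oxadiazole `CCN(C)[c:1]1[n:9][c:2](C(F)(F)F)[n:6][o:4]1`. Its ring of five atoms closes through the new bonds: C2-N9 joins the nitrile oxide carbon to the terminal cyano nitrogen, and O4-C1 joins the oxide oxygen to the cyano carbon. No bond is drawn as broken outright; C2-N6 and N9-C1, triple on the left, are written as double bonds in the ring on the right. The product carries no formal charges. By reaction energy is meant the difference between the separate, relaxed molecules of the two sides; the geometries come from B3LYP-D3(BJ)/def2-SVP and stay the same at both levels; the energies are electronic, in the gas phase. This step's reaction energy reads -69.2 kcal/mol at B3LYP-D3(BJ)/def2-SVP and -74.4 kcal/mol at ωB97M-V/def2-TZVP; that is a shift of -5.2 kcal/mol. In this class, with 66 steps counted, the median shift is -4.7 kcal/mol, with eight of ten between -5.3 kcal/mol and -3.6 kcal/mol; this step, one of those counted, lies inside that span. Given a further step of the class, the class's rule gives that step's reaction energy at ωB97M-V/def2-TZVP as the one at B3LYP-D3(BJ)/def2-SVP less 4.7 kcal/mol, give or take 1.1 kcal/mol (how far that span reaches from its median); such a margin covers the move from one level to the other and says nothing of the error left at the second. On this step: -69.2 kcal/mol less 4.7 kcal/mol gives -73.9 kcal/mol, where ωB97M-V/def2-TZVP gives -74.4 kcal/mol, a gap of 0.5 kcal/mol, inside the margin.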